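`COc1ccccc1[CH2:6][C:2](=[O:7])[N-:4][Cl:9]`

C6-N4 has to form, and C6-C2 and N4-Cl9 have to break, in the step drawn as `COc1ccccc1[CH2:6][C:2](=[O:7])[N-:4][Cl:9]>>COc1ccccc1[CH2:6][N:4]=[C:2]=[O:7].[Cl-:9]`. The step drawn here, read from left to right, is a Hofmann rearrangement of an N-haloamide anion to an isocyanate and a halide ion.

On the left, N4 carries the formal negative charge and is bonded to two atoms, C2 and Cl9. C2 is the carbonyl carbon: it holds O7 by a double bond, and N4 and C6 by single bonds. C6 is a methylene carbon joined to a benzene ring, and that ring has a methoxy group on the neighbouring ring carbon. The ring and its methoxy group are drawn alike on both sides.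

On the right, C6 is bonded to N4 and has no bond to C2. N4, C2 and O7 stand in a row joined by two double bonds, so C2-N4 rises to a double bond. Cl9 stands alone as a chloride ion and holds the negative charge. C6 thus trades C2 for N4 as a partner, and N4 trades Cl9 for C6.

The drawing gives neither energies nor a sequence for these bonds, and for those the path has to be followed. Energies are given in electronic energy at B3LYP-D3(BJ)/ma-def2-SVP (with p functions on hydrogen) in a conductor-like polarizable continuum model of water, unless something else is named, and a barrier is counted from the minimum at the reactant end of the path; the geometries were optimised in that medium too. Likewise, the bond orders are of Wiberg's kind, in the IAO basis.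

Along the path the atoms to look at are C6, N4, C2 and Cl9: at 2% of the stretch of the path in which the bonds change the electronic energy at B3LYP-D3(BJ)/ma-def2-SVP (with p functions on hydrogen) in a conductor-like polarizable continuum model of water is 4.4 kcal/mol above the minimum at the reactant end of the path, with C6-N4 at 2.34 Å (bond order 0.04), C6-C2 at 1.58 Å (0.87), N4-Cl9 at 1.99 Å (0.82).

Where does the transition state lie? The transition state comes at 35% of the stretch of the path in which the bonds change.

How far have C6-N4, C6-C2 and N4-Cl9 come there? The three forming and breaking bonds have made 42% of their change in bond order at the transition state, on average: by that measure (under 40% early, over 60% late) it is central; where it lies on the way, in per cent of the stretch, is another measure.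

At that saddle point, how does N4-Cl9 stand against C6-N4 and C6-C2? At the transition state, C6-N4 is less advanced than N4-Cl9, and at the transition state, C6-C2 is less advanced than N4-Cl9.

How high does the transition state stand? The calculation finds a barrier in electronic energy above the minimum at the reactant end of the path at B3LYP-D3(BJ)/ma-def2-SVP (with p functions on hydrogen) in a conductor-like polarizable continuum model of water that comes to 13.0 kcal/mol. Right beside it comes a barrier in electronic energy above the minimum at the reactant end of the path at ωB97M-V/def2-TZVP//B3LYP-D3(BJ)/ma-def2-SVP (with p functions on hydrogen) in a conductor-like polarizable continuum model of water that comes to 21.4 kcal/mol.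

Do N4-Cl9 and C6-N4 change together or one after the other? Along the path N4-Cl9 changes before C6-N4. N4-Cl9 reaches half of its change at 29% of the stretch of the path in which the bonds change, and C6-N4 reaches half of its change at 59% of that stretch. Along the path the bonds change in one stage.

What do C6-N4, C6-C2 and N4-Cl9 look like beyond the transition state? At 51% of the stretch of the path in which the bonds change the electronic energy at B3LYP-D3(BJ)/ma-def2-SVP (with p functions on hydrogen) in a conductor-like polarizable continuum model of water is 8.0 kcal/mol above the minimum at the reactant end of the path, with C6-N4 at 2.04 Å (bond order 0.40), C6-C2 at 1.93 Å (0.32), N4-Cl9 at 2.61 Å (0.09).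

The pair to read next is C6 and N4, beside C2 and Cl9: at 99% of that stretch the energy is -27.2 kcal/mol, with C6-N4 at 1.52 Å (bond order 0.87), C6-C2 at 2.17 Å (0.05), N4-Cl9 at 3.15 Å (0.01).

The point at 99% of that stretch is not the path's end: its energy stands 16.6 kcal/mol above the minimum at the product end of the path. The step comes with a reaction energy in electronic energy between the minima at the two ends of the path at B3LYP-D3(BJ)/ma-def2-SVP (with p functions on hydrogen) in a conductor-like polarizable continuum model of water that comes to -43.8 kcal/mol. This step's reaction energy is better taken from ωB97M-V/def2-TZVP, which on the same geometries gives -36.7 kcal/mol.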